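Both reactions start from the same chain, and what stands on it can be read off the drawings. In the isopropyl member the step is `CC(C)[C:8]([C:7](C)=[C:5](C)[CH3:3])=[O:9]>>CC(C)/[C:8](=[C:7](\C)[C:5](C)=[CH2:3])[OH:9]`, and in the 4-pyridyl member it is `C[C:5]([CH3:3])=[C:7](C)[C:8](c1ccncc1)=[O:9]>>C[C:5](=[CH2:3])/[C:7](C)=[C:8](/c1ccncc1)[OH:9]`. C3 is a methyl carbon on C5, C5 carries a second methyl group and is double-bonded to C7, C7 carries a methyl group too, and C8 is the carbonyl carbon with O9 on it. H3 leaves C3 and arrives at O9: H3-C3 breaks and H3-O9 forms. The two members differ in the group on C8, an isopropyl group in one and a 4-pyridyl ring in the other. C8 is next to O9, the atom that receives H3.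

What should that one group do to the step? From the structures one would expect a flat ring on C8 to conjugate with the double bond developing between C7 and C8. That conjugation should lower the energy of the transition state. The isopropyl group would offer no such help. The forecaster reasoned, mistakenly, that the ring would also spread developing negative character away from C3 and the oxygen; in fact resonance shares such charge among C3, C7 and O9, and cannot carry it into a ring on C8. An electron-poor ring might make O9 a slightly weaker acceptor for the hydrogen, but the forecaster judged that the conjugation would outweigh this. The forecaster expected the 4-pyridyl member to have the lower barrier, and it guessed a size for the gap.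

Which member, then, has the lower barrier? For the energies, the setting, unless another is named: electronic energy, ωB97M-V/def2-TZVP//B3LYP-D3(BJ)/def2-SVP, the gas phase, with a barrier measured from the reactant at its lowest located minimum. The blind forecast that the 4-pyridyl member would have the lower barrier does not hold: the barrier in electronic energy above the reactant at its lowest located minimum at ωB97M-V/def2-TZVP//B3LYP-D3(BJ)/def2-SVP in the gas phase for the 4-pyridyl member, 31.2 kcal/mol, is higher than that for the isopropyl member, 29.6 kcal/mol. On the size of the gap, the blind forecast of 2.0 kcal/mol for the gap by which the 4-pyridyl member would lie below the other, both barriers taken in electronic energy above the reactant at its lowest located minimum at ωB97M-V/def2-TZVP//B3LYP-D3(BJ)/def2-SVP in the gas phase, came out 3.6 kcal/mol too large. With the isopropyl group on C8 replaced by the 4-pyridyl ring, the barrier in electronic energy above the reactant at its lowest located minimum at ωB97M-V/def2-TZVP//B3LYP-D3(BJ)/def2-SVP in the gas phase of the 4-pyridyl member lies 1.6 kcal/mol above that of the isopropyl member.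

What do the two transition states look like? Bond orders are Wiberg bond orders in the IAO basis, at B3LYP-D3(BJ)/def2-SVP. O9 is the reacting atom beside the group that was changed, and H3-O9 is the bond to ask about there, with H3-C3 at the other end of the moving hydrogen. At the transition state of the isopropyl member, H3-C3 and H3-O9 are about equally far along, and at the transition state of the 4-pyridyl member, H3-C3 and H3-O9 are about equally far along. Distances, bond change and synchronicity come next, for both members at once. Set side by side, the two members are about the same in the H3-O9 distance, the H3-C3 distance, the mean share of their change in bond order that the two forming and breaking bonds have made and the synchronicity, all at the transition state. As to where each saddle point stands on the path, the transition state is central in both members.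

Where does the step end? Each product is a dienol with the former H3 on O9 and C3 as a methylene end on C5. The reaction energy in electronic energy between the reactant and the product, each at its lowest located minimum at ωB97M-V/def2-TZVP//B3LYP-D3(BJ)/def2-SVP in the gas phase for the isopropyl member, 9.9 kcal/mol, and that for the 4-pyridyl member, 9.7 kcal/mol, are about the same.

One comparison remains. The barrier in electronic energy above the reactant at its lowest located minimum at B3LYP-D3(BJ)/def2-SVP in the gas phase for the isopropyl member, 26.1 kcal/mol, is lower than that for the 4-pyridyl member, 27.3 kcal/mol.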